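Begin with the groups on the reacting atoms, and read them off this drawing: `C[C:1](C)=[S+:2][O-:9].C[C:6]#[C:5]c1ccc([N+](=O)[O-])cc1>>C[C:1]1(C)[S:2][O:9][C:6](C)=[C:5]1c1ccc([N+](=O)[O-])cc1`. As drawn, from left to right, this step is a 1,3-dipolar cycloaddition of a sulfine (a thiocarbonyl oxide) to an alkyne. What do you see on the sulfine, on the left? Two methyl groups stand on C1, and C1 is doubly bonded to S2. S2 carries a formal positive charge and is bonded to O9, which carries a formal negative charge. And on the alkyne? C5 and C6 are the two ends of its triple bond: C6 bears a methyl group, and C5 bears a benzene ring with a nitro group in the para position.

Now pair up the ends of the two molecules. Which bonds are new on the product side? There are two. C1-C5 forms, joining the carbon with the two methyl groups to the alkyne carbon with the benzene ring. O9-C6 forms, joining the oxygen to the alkyne carbon with the methyl group. Which bonds are gone? No pair of bonded atoms comes apart as drawn, but two multiple bonds lose order: C1-S2 drops to a single bond, and C5-C6, a triple bond in the alkyne, stands as a double bond in the product. What is the product, then? It is one neutral molecule with a ring of five atoms, running C1, S2, O9, C6, C5, and the formal charges on S2 and O9 are gone.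

Both levels are run on one set of geometries, from B3LYP-D3(BJ)/def2-SVP; electronic energies in the gas phase are used throughout; a reaction energy is the difference between the separate, relaxed molecules of the two sides. At B3LYP/def2-SVP this step's reaction energy is -44.5 kcal/mol; at B3LYP-D3(BJ)/def2-SVP it is -55.7 kcal/mol; that is a shift of -11.2 kcal/mol. Among the 679 steps counted for this class, shifts run from -10.6 kcal/mol to -6.5 kcal/mol in eight cases of ten, with a median of -8.7 kcal/mol; this step is among those counted and lies under that span. As to a further step of the class, take 8.7 kcal/mol off the value at B3LYP/def2-SVP, and the result estimates its reaction energy at B3LYP-D3(BJ)/def2-SVP, allowing 2.2 kcal/mol, that span's farthest reach from its median; such a margin covers the move from one level to the other and says nothing of the error left at the second. Worked on this step, -44.5 kcal/mol less 8.7 kcal/mol makes -53.2 kcal/mol; the calculation at B3LYP-D3(BJ)/def2-SVP has -55.7 kcal/mol, 2.5 kcal/mol away, outside the margin. Oxidised sulfur needs a larger basis than def2-SVP. On the same geometries the more reliable ωB97M-V/def2-TZVP gives this step a reaction energy of -46.5 kcal/mol.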